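`Fc1ccc([C:4]#[N+:3][O-:7])cc1.FC(F)(F)[C:9]#[CH:1]>>Fc1ccc(-[c:4]2[n:3][o:7][c:9](C(F)(F)F)[cH:1]2)cc1`

`Fc1ccc([C:4]#[N+:3][O-:7])cc1.CCO[C:9]#[CH:1]>>CCO[c:9]1[o:7][n:3][c:4](-c2ccc(F)cc2)[cH:1]1`

Read from left to right, both reactions drawn here are of one class: each is a 1,3-dipolar cycloaddition of a nitrile oxide to an alkyne.

What stays the same in the trifluoromethyl member and the ethoxy member is the nitrile oxide `[O-:7][N+:3]#[C:4]c1ccc(F)cc1`. Its benzene ring carries a fluorine atom para to C4, and C4 begins the chain of C4, N3 and O7. C4-N3 is drawn as a triple bond and N3-O7 as a single bond, with a formal positive charge on N3 and a formal negative charge on O7. The partner in each reaction is a terminal alkyne, whose triple bond C1-C9 joins C1, which bears hydrogen, to C9, which bears the substituent.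

Two bonds form in both reactions as drawn: C4-C1 and O7-C9. No bond breaks as drawn, and C4-N3, N3-O7 and C1-C9 all remain as bonds of the new ring.

The one change is the group on C9. In the trifluoromethyl member the alkyne is `[CH:1]#[C:9]C(F)(F)F`, and the trifluoromethyl group is attached to C9 through its carbon. In the ethoxy member the alkyne is `[CH:1]#[C:9]OCC`, and the ethoxy group is attached to C9 through its oxygen. In each member the group stands directly on an atom that gains a bond.

The products are isoxazoles, each a ring of five atoms running O7, N3, C4, C1, C9, with the para-fluorophenyl ring on C4 and the varied group on C9: `Fc1ccc(-c2cc(C(F)(F)F)on2)cc1` for the trifluoromethyl member and `CCOc1cc(-c2ccc(F)cc2)no1` for the ethoxy member.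

The geometries come from B3LYP-D3(BJ)/def2-SVP for both levels; a gap is called only where it is larger than 1.0 kcal/mol; the barriers are given in electronic energy, in the gas phase; for either member a barrier is the height above the separated molecules.

The barriers at B3LYP-D3(BJ)/def2-SVP are 9.0 kcal/mol for the trifluoromethyl member and 7.5 kcal/mol for the ethoxy member; the ethoxy member's is the lower by 1.5 kcal/mol.

For the trifluoromethyl member the barrier at ωB97M-V/def2-TZVP is 12.6 kcal/mol, for the ethoxy member it is 13.1 kcal/mol, a gap of 0.5 kcal/mol: too close to call.

The change from B3LYP-D3(BJ)/def2-SVP to ωB97M-V/def2-TZVP moves the trifluoromethyl member's barrier by +3.6 kcal/mol and the ethoxy member's by +5.6 kcal/mol; the ethoxy member's barrier less the trifluoromethyl member's makes a gap of -1.5 kcal/mol before the change and of +0.5 kcal/mol after, a move of 2.0 kcal/mol.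

With 101 pairs of 82 reactions of this class counted, a single barrier moves by a median of 4.2 kcal/mol, the gap of a pair by a median of 0.3 kcal/mol, signs left aside; eight of ten gaps stay within 0.8 kcal/mol; among the 51 pairs with a called gap at B3LYP-D3(BJ)/def2-SVP the order is the same at ωB97M-V/def2-TZVP for 43, the other way round for none and too close to call for 8; this pair is among those counted.

Turning to a further pair of the class, the gap at B3LYP-D3(BJ)/def2-SVP carries over to ωB97M-V/def2-TZVP as it is, within 0.8 kcal/mol in eight cases of ten; the barriers themselves move at least twice as far: 4.2 kcal/mol in the median against 0.3 kcal/mol; these numbers are on the change of level alone, not on how true either level is.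

Here the gap moves by 2.0 kcal/mol, which is beyond the allowance of 0.8 kcal/mol; and the order that is called at B3LYP-D3(BJ)/def2-SVP cannot be called at ωB97M-V/def2-TZVP.

How often such an estimate holds was counted on some computed cases of the class; for further cases it may hold less often.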